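The forecaster thought at once of a ring closure in which the two ends of a four-carbon chain meet the two carbons of a double bond. The drawn structures show that much: partner A is `[CH2:3]=[CH:2][C:4](=[CH2:5])F`, which bears C2, C3, C4 and C5, and partner B is `O=C/[CH:8]=[CH:7]/C(F)(F)F`, which bears C7 and C8. C3-C7 forms and C5-C8 forms, and the product `O=C[C@@H:8]1[CH2:5][C:4](F)=[CH:2][CH2:3][C@H:7]1C(F)(F)F` is a six-membered ring that carries the aldehyde group on C8 and the trifluoromethyl group on C7.

The forecaster reasoned that the aldehyde and trifluoromethyl groups should pull electrons toward partner B. It reasoned that C7 should be the more electrophilic end of the double bond, so that C3-C7 would be the shorter of the two new bonds at the saddle point. The forecaster argued that the trifluoromethyl group on C7 would push back, so that the two distances should differ only moderately. For the barrier, the forecaster assumed that bringing two molecules into one would cost much entropy, and it expected the exo, s-cis arrangement to lie a little above the best path. The forecaster judged that both new bonds would still be long yet already developed, and it concluded that the saddle point would be central.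

Now to the optimised saddle point, where the reacting atoms form a ring of six atoms. It vibrates with a single imaginary frequency of 402i cm-1. On the side of the trifluoromethyl group the structure has C3-C7 measuring 2.10 Å at the transition state. Here the forecast of 2.22 Å for C3-C7 is 0.12 Å longer than the calculated value and counts as a hit. On the side of the aldehyde group it has C5-C8 measuring 2.49 Å. The forecast of 2.38 Å for C5-C8 is 0.11 Å shorter than the calculated value and counts as a hit.

How high is the climb? A word on conventions comes in at this point: the level is ωB97M-V/def2-TZVP//B3LYP-D3(BJ)/def2-SVP in the gas phase and the energies are given in free energy (harmonic, 1 M), unless something else is named; a barrier is counted from the separated molecules. The splitting of the electronic barrier tells what each molecule pays: the 18.2 kcal/mol of electronic energy to distort partner A, the 11.7 kcal/mol of electronic energy to distort partner B and the electronic interaction energy of -21.7 kcal/mol between them add up to the barrier of 8.2 kcal/mol in electronic energy above the separated molecules at B3LYP-D3(BJ)/def2-SVP in the gas phase. The choice of method matters for the free energy: on the geometries optimised at B3LYP-D3(BJ)/def2-SVP, the saddle point's and those of the minima on both sides, the barrier in free energy (harmonic, 1 M) above the separated molecules in the gas phase comes to 21.7 kcal/mol at B3LYP-D3(BJ)/def2-SVP, 21.2 kcal/mol at B3LYP-D3(BJ)/6-31G(d), 20.0 kcal/mol at PBE0-D3(BJ)/def2-SVP, 25.5 kcal/mol at ωB97X-D/def2-SVP and 29.2 kcal/mol at ωB97M-V/def2-TZVP. On that last value, the blind forecast of 27.5 kcal/mol for the barrier in free energy (harmonic, 1 M) above the separated molecules at ωB97M-V/def2-TZVP//B3LYP-D3(BJ)/def2-SVP in the gas phase lies 1.7 kcal/mol under the calculated value and counts as a hit. The ring closure ends at a reaction energy in free energy (harmonic, 1 M) between the separate, relaxed molecules of the two sides at ωB97M-V/def2-TZVP//B3LYP-D3(BJ)/def2-SVP in the gas phase that comes to -31.7 kcal/mol.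

What remains is how far the new bonds have come at the top. For what follows, bond orders are Wiberg bond orders in the IAO basis and charges are IAO charges, at B3LYP-D3(BJ)/def2-SVP. In the calculation C3-C7 has covered 43% of the way to its product bond order at the transition state, and C5-C8 has covered 27% of the way to its product bond order. Over both, the two forming bonds have made 35% of their change in bond order on average. As for where the saddle point lies along the way, the blind forecast that the transition state would be central does not hold: this is an early transition state.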